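The step is drawn as `[H]/N=C(C)/[C:9](C)=[N:2]/[H].C[CH2:4][OH:8]>>[H]/N=C(\C)[C:9](C)([NH:2][CH2:4]C)[OH:8]`: the reacting carbon C9 carries a methyl group and stands next to the carbon of a second imine group, which carries a methyl group of its own. The steps classed with this one are steps that start from two molecules, taken from a public data set and computed anew; they share one pattern of bonds with it: a carbon-nitrogen bond forms, a carbon-oxygen bond forms, a carbon-oxygen bond breaks and a carbon-nitrogen double bond becomes a single bond. Of a structure only the changing bonds, and which of them have an atom in common, decide on membership; 10 non-hydrogen atoms is the largest member's size. The first molecule is a diimine, with two imine groups on adjacent carbons. One of these groups is the reacting one: its nitrogen N2 is bound to C9 and bears one hydrogen. The partner is ethanol, in which the methylene carbon C4 bears a methyl group and the hydroxyl oxygen O8, and O8 bears one hydrogen. Two bonds form and one breaks: C4-N2 forms, O8-C9 forms and C4-O8 breaks. C9-N2 drops to a single bond. At the saddle point, C4, N2, C9 and O8 form a ring of four atoms. In the product, C9 is a saturated carbon bearing its methyl group, the neighbouring imine carbon, the hydroxyl group and N2. N2 is now an amine nitrogen bearing one hydrogen and the ethyl group, whose methylene carbon C4 has nitrogen in place of oxygen. On geometries from B3LYP-D3(BJ)/def2-SVP throughout: electronic energies in the gas phase, with barriers from the separated molecules. From B3LYP/def2-SVP to B3LYP-D3(BJ)/def2-SVP this step's barrier goes from 72.7 kcal/mol to 65.5 kcal/mol: by -7.2 kcal/mol. In its class, 70 steps computed alike, the same change comes to -5.7 kcal/mol in the median and to between -7.2 kcal/mol and -4.4 kcal/mol in eight of ten: this step lies at the lower edge of that span. Take the barrier at B3LYP/def2-SVP of a next step computed alike and add the median of its class; the barrier at B3LYP-D3(BJ)/def2-SVP should lie within 1.5 kcal/mol of that: in the class itself that held for eight of ten or more of the steps. This step's own barriers, 72.7 kcal/mol at B3LYP/def2-SVP and 65.5 kcal/mol at B3LYP-D3(BJ)/def2-SVP, differ by 7.2 kcal/mol; adding the median gives 67.0 kcal/mol and leaves 1.5 kcal/mol: within the allowance. The 70 steps counted include this step.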